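In `COC(=O)[C:6]1=[CH:4][C@@H:8]2[C@@](C)(F)C[C@H:5]1[O:1][C:2]2=O>>COC(=O)[C:6]1=[CH:5]C[C@](C)(F)[CH:8]=[CH:4]1.O=[C:2]=[O:1]`, the methyl ester group sits on C6, which is double-bonded to C4. C5, the ring neighbour of C6 on its other side, bears one hydrogen and O1, and its remaining ring neighbour is a methylene carbon. C8 bears one hydrogen and the carbonyl carbon C2, and it stands between C4 and a carbon that carries a methyl group and a fluorine atom. This fluorine-bearing carbon is bonded to the methylene carbon, which closes a ring of carbon atoms. The reactant holds a six-membered carbon ring. C2 carries a carbonyl oxygen and is singly bonded to O1, and this lactone unit joins C5 and C8 a second time. Two bonds break in the reaction: C8-C2 breaks and C5-O1 breaks. O1 and C2 depart with the carbonyl oxygen as carbon dioxide, and O1-C2 rises to a double bond. In the ring that remains, C4-C6 drops to a single bond, C8-C4 rises to a double bond and C6-C5 rises to a double bond, leaving C5 and C8 each with one hydrogen and two ring neighbours.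

Of this reaction's class 30 reactions are computed by us and summarised on a card (the numbers of one class's reactions, counted together); each is, as drawn, a retro-Diels-Alder loss of carbon dioxide from the bicyclic adduct of a 2-pyrone and an alkene; these reactions all start from the adduct of 2-pyrone or methyl 2-pyrone-5-carboxylate and a 1,1-disubstituted alkene. The level is ωB97M-V/def2-TZVP//B3LYP-D3(BJ)/def2-SVP in the gas phase, the energies are electronic, and a barrier counts from the minimum at the reactant end of the path. The barriers on the card centre on a median of 38.0 kcal/mol and, for eight of ten, stay between 35.9 kcal/mol and 39.7 kcal/mol. For a member left out, the estimate by the others' median lies 1.2 kcal/mol from its calculated barrier on the mean; it comes within two kcal/mol for 80% of the members. Made without this reaction, the estimate is 38.1 kcal/mol. The calculation on this reaction itself puts the barrier at 37.5 kcal/mol. Of the card's barriers eight in ten fill a range, and this one lies inside it. 0.6 kcal/mol too high: so the estimate came out, a miss smaller than the card's mean error of 1.2 kcal/mol. At the saddle point, in eight of ten of the card's reactions C8-C2 measures between 1.77 Å and 1.84 Å; the card's estimate is 1.81 Å, the calculated length 1.85 Å; in eight of ten of the card's reactions C5-O1 measures between 2.11 Å and 2.23 Å; the card's estimate is 2.16 Å, the calculated length 2.10 Å.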